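Student: What changes between these two structures, atom by atom, and what barrier goes with that change?

Tutor: Let us start from the drawing and from what sits at the reacting atoms: `COC(=O)c1cc[c:6]([O:3]/[C:2](C)=[N:9]/C)cc1>>COC(=O)c1cc[c:6]([N:9](C)[C:2](C)=[O:3])cc1`. The step drawn here, read from left to right, is a Chapman rearrangement.

The reactant is an aryl imidate. Its oxygen, O3, links two carbons: C6, a carbon of the benzene ring, and C2, the imidate carbon. C2 carries a methyl group and is double-bonded to N9, and N9 carries a methyl group of its own and no hydrogen. C6 has no hydrogen either, and each of the two ring carbons beside it bears one. Para to C6 on the ring stands the methyl ester group.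

The product is an amide. Its nitrogen, N9, is bonded to three carbons: the ring carbon C6, the methyl carbon and the carbonyl carbon C2, and O3 is now the carbonyl oxygen on C2.

Between these two structures, one bond forms and one breaks. C6-N9 forms and C6-O3 breaks, as the ring carbon C6 passes from O3 to N9. Inside the chain of O3, C2 and N9, the O3-C2 bond rises to a double bond and the C2-N9 bond drops to a single bond.

No structure was relaxed in a solvent model: each such model acts on the gas-phase geometries as they are; barriers are heights above the reactant at its lowest located minimum; the barriers told here are electronic energies, all at B3LYP-D3(BJ)/def2-SVP. This step's barrier is 37.4 kcal/mol in the gas phase and 32.9 kcal/mol in a conductor-like polarizable continuum model of acetonitrile: the change of medium shifts the barrier by -4.5 kcal/mol. Looking at all 151 counted steps of this class, the median of the shifts is -2.1 kcal/mol, and -3.5 kcal/mol to -1.1 kcal/mol is the span of eight in ten; this step is one of the counted; it lies below that span. With a further step of the class in view, the estimate of the barrier in the conductor-like model of acetonitrile is the value in the gas phase less 2.1 kcal/mol, plus or minus 1.4 kcal/mol, the span's greatest distance from the median; the margin is on the shift alone, not on how true the continuum model is; with 1.4 kcal/mol of margin on 2.1 kcal/mol, eight cases of ten share the sign of the shift, while its size runs from -3.5 kcal/mol to -1.1 kcal/mol. Carried out on this step, the rule gives 37.4 kcal/mol less 2.1 kcal/mol, that is 35.3 kcal/mol; in the conductor-like model of acetonitrile the calculation finds 32.9 kcal/mol; the two lie 2.4 kcal/mol apart, outside the margin; had nothing been taken off, 4.5 kcal/mol would lie between the two.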